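The ring in which the bonds change has six atoms, and the step that builds it is drawn as `CO[C:3]1=[CH:5][CH:4]=[CH:7]C1.CCC[CH:9]=[O:2]>>CCC[C@@H:9]1[C@@H:7]2C[C@@:3](OC)([CH:5]=[CH:4]2)[O:2]1`. Four of those atoms belong to the diene `CO[C:3]1=[CH:5][CH:4]=[CH:7]C1`: C3, which carries the methoxy group, then C5, C4 and C7. The other two are the carbonyl carbon C9, which carries the propyl group, and the carbonyl oxygen O2 of `CCC[CH:9]=[O:2]`. The step drawn here, read from left to right, is a hetero-Diels-Alder reaction of a diene with a heterodienophile. Two bonds form, C7-C9 and C3-O2, and they tie the two molecules into the bicyclic product `CCC[C@H:9]1[O:2][C@:3]2(OC)[CH:5]=[CH:4][C@H:7]1C2`. Within the ring, C4-C5 rises to a double bond, C7-C4 drops to a single bond, C5-C3 drops to a single bond and C9-O2 drops to a single bond. The transition state is the exo one, with propyl as the reference group.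

One saddle point on this path can be quoted as several numbers, each of them correct on its own terms. How high is it, and counted from where? How far does that height move when the same geometries receive another energy evaluation? What does a surrounding medium do to it? And where does the step end?

A height needs a convention: unless something else is named, an energy here is an electronic energy at ωB97M-V/def2-TZVP on geometries from B3LYP-D3(BJ)/def2-SVP in the gas phase and a barrier is counted from the separated molecules. The calculation arrives at a barrier that comes to 16.7 kcal/mol above the separated molecules, in electronic energy at ωB97M-V/def2-TZVP//B3LYP-D3(BJ)/def2-SVP in the gas phase.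

The geometries now stay as they are, and only the energy evaluation changes. The barrier in electronic energy above the separated molecules in the gas phase, always with the saddle point and the minima on both sides as optimised at B3LYP-D3(BJ)/def2-SVP, comes to 13.1 kcal/mol at B3LYP-D3(BJ)/def2-SVP, 16.9 kcal/mol at B3LYP-D3(BJ)/def2-TZVP, 16.9 kcal/mol at M06-2X/6-311+G(d,p), 17.5 kcal/mol at ωB97X-D/6-311+G(d,p) and 16.7 kcal/mol at ωB97M-V/def2-TZVP. How far does each evaluation stand from the number on the geometry's own level? In the first comparison, going from B3LYP-D3(BJ)/def2-SVP to B3LYP-D3(BJ)/def2-TZVP//B3LYP-D3(BJ)/def2-SVP, in electronic energy in the gas phase, raises the barrier, counted from the separated molecules, by 3.8 kcal/mol. In the second, going from B3LYP-D3(BJ)/def2-SVP to M06-2X/6-311+G(d,p)//B3LYP-D3(BJ)/def2-SVP, in electronic energy in the gas phase, raises the barrier, counted from the separated molecules, by 3.8 kcal/mol. In the third, going from B3LYP-D3(BJ)/def2-SVP to ωB97X-D/6-311+G(d,p)//B3LYP-D3(BJ)/def2-SVP, in electronic energy in the gas phase, raises the barrier, counted from the separated molecules, by 4.4 kcal/mol.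

The last variation is the medium around the molecules. For one solvent, the barrier, counted from the separated molecules, moves by 0.4 kcal/mol on the way from the gas phase into a conductor-like polarizable continuum model of toluene, at B3LYP-D3(BJ)/def2-SVP, in electronic energy: the two values count as about the same. Next, the barrier, counted from the separated molecules, rises by 1.6 kcal/mol on the way from the gas phase into the SMD (solvation model based on density) continuum model of toluene, at B3LYP-D3(BJ)/def2-SVP, in electronic energy. Turning to a second solvent, the barrier, counted from the separated molecules, moves by 0.6 kcal/mol on the way from the gas phase into a conductor-like polarizable continuum model of acetonitrile, at B3LYP-D3(BJ)/def2-SVP, in electronic energy: the two values count as about the same. Then, the barrier, counted from the separated molecules, rises by 1.6 kcal/mol on the way from the gas phase into the SMD (solvation model based on density) continuum model of acetonitrile, at B3LYP-D3(BJ)/def2-SVP, in electronic energy.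

The step ends with a reaction energy that comes to -7.8 kcal/mol between the minima at the two ends of the path, in electronic energy at ωB97M-V/def2-TZVP//B3LYP-D3(BJ)/def2-SVP in the gas phase. The step also carries a reaction energy that comes to -3.4 kcal/mol between the minima at the two ends of the path, in electronic energy at B3LYP-D3(BJ)/def2-SVP in the gas phase.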